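In the reaction `CC12OC=[CH:1][CH:5]1[O:8]2>>CC1(OC=[CH2:1])[O+:8]=[C-:5]1`, C5 carries H5 and O8 and stands next to two carbons: C1, an alkene carbon with one hydrogen of its own, and an unlabelled quaternary carbon that bears a methyl group, O8 and a further ring oxygen. The steps classed with this one are steps that start from one molecule, taken from two public data sets and computed anew; they share one pattern of bonds with it: a carbon-hydrogen bond forms, a carbon-carbon bond breaks, a carbon-hydrogen bond breaks and a carbon-oxygen single bond becomes a double bond. Membership goes by the changing bonds and by which of them share an atom, not by what else the molecule bears; the largest member has 10 non-hydrogen atoms. The reactant `CC12OC=[CH:1][CH:5]1[O:8]2` is a neutral bicycle with no formal charges, built from two rings that share the bond between C5 and the quaternary carbon. The five-membered ring runs through C5, C1, the second alkene carbon, the ring oxygen and the quaternary carbon; the three-membered ring consists of C5, O8 and the quaternary carbon. Four named atoms take part in the step: C1, C5, O8 and H5. C5-H5 breaks and C1-H5 forms. C5-C1 breaks, and the five-membered ring opens. C5-O8 rises to a double bond. At the saddle point C1, C5 and H5 form a ring of three atoms, and O8 lies outside it. In the product `[CH2:1]=COC1(C)[C-:5]=[O+:8]1`, the quaternary carbon bears a vinyloxy group whose methylene end is C1, which now carries two hydrogens. The new double bond between C5 and O8 lies in the three-membered ring; C5 bears no hydrogen and a formal negative charge, and O8 bears a formal positive charge. Measured from the minimum at the reactant end of the path, the two barriers share one level, B3LYP-D3(BJ)/def2-SVP, which also gave geometries and harmonic frequencies; the gas counts as ideal, 1 atm, 298.15 K; in this class one molecule passes through the saddle point. Zero-point energy, thermal enthalpy and entropy all change on the way up; the first two changes, and minus the temperature times the third, make the electronic barrier a free energy of activation. This step has an electronic barrier of 87.6 kcal/mol; in free energy it stands at 83.0 kcal/mol: a correction of -4.6 kcal/mol. The entropy term alone comes to -0.6 kcal/mol: a single molecule keeps its translation and nearly all its rotation on the way to the saddle point. Four in five of 199 counted steps of the class show a correction from -6.1 kcal/mol to -3.2 kcal/mol, median -4.2 kcal/mol; this step's correction lies inside that range. With only the electronic barrier of a further step in hand: take off 4.2 kcal/mol, keep 1.9 kcal/mol as margin; at least four of five counted steps lay inside. Here: 83.4 kcal/mol with the median correction, 83.0 kcal/mol by the calculation: 0.4 kcal/mol apart, inside the margin.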